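Two bonds are at stake in `CCOC(=O)[C:4](=[CH2:8])[CH2:2][N+:7](C)(C)[O-:6]>>CCOC(=O)[C:4]([CH2:8][O:6][N:7](C)C)=[CH2:2]`: C8-O6 forms and C2-N7 breaks.

The step drawn here, read from left to right, is a [2,3]-Meisenheimer rearrangement of an allylic amine oxide.

What is the reactant? It is `[CH2:8]=[C:4]([CH2:2][N+:7](C)(C)[O-:6])C(=O)OCC`. N7 carries two methyl groups, C2 and O6, with the positive formal charge on N7 and the negative one on O6. C2 is a methylene carbon that joins N7 to C4. C4 bears the ethyl ester group and is double-bonded to C8, a terminal methylene carbon.

What is the product? It is `[CH2:2]=[C:4]([CH2:8][O:6][N:7](C)C)C(=O)OCC`. O6 links C8 to N7, and neither atom carries a formal charge. C8 is a methylene carbon bonded to C4 and O6, and C2 is the terminal methylene carbon.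

What happens in the three-carbon unit? C8-C4 drops to a single bond and C4-C2 rises to a double bond. The ester group stands on C4, the middle carbon of that unit, and C2 and C8 each carry two hydrogens.

Barriers are told in electronic energy, at B3LYP-D3(BJ)/def2-SVP; the structures are the gas-phase ones throughout, and a solvent model is laid on them in single-point calculations; the zero of every barrier is the reactant at its lowest located minimum. For this step a barrier of 9.7 kcal/mol in the gas phase stands beside one of 12.5 kcal/mol in a conductor-like polarizable continuum model of acetonitrile: a change of +2.8 kcal/mol. Looking at all 45 counted steps of this class, the median shift of the barrier is +4.3 kcal/mol; eight of ten lie between +2.0 kcal/mol and +5.6 kcal/mol; this step belongs to those counted and lies within that span. When a further step of the class is taken up, the barrier in the gas phase plus 4.3 kcal/mol serves as the estimate of the one in the conductor-like model of acetonitrile, plus or minus 2.3 kcal/mol, the farthest that the span runs from its median; such a margin leaves the continuum model's own error aside; the margin of this class is larger than half of its median shift (2.3 kcal/mol against 4.3 kcal/mol): in eight of ten counted steps the barrier shifts the same way, by +2.0 kcal/mol at one end and +5.6 kcal/mol at the other. Worked through for this step, 9.7 kcal/mol plus 4.3 kcal/mol equals 14.0 kcal/mol; computed in the conductor-like model of acetonitrile, the barrier is 12.5 kcal/mol; the two lie 1.5 kcal/mol apart, inside the margin; with nothing added the gap would be 2.8 kcal/mol. B3LYP-D3(BJ)/def2-SVP puts this step's gas-phase barrier too low: on the same geometries ωB97M-V/def2-TZVP gives 16.8 kcal/mol.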